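In `O=[CH:5][CH:6](O)[C-:7]=[NH2+:8]>>O=[CH:5]/[C:7]([NH2:8])=[CH:6]/O` the bond to make is C7-C5 and the bond to break is C6-C5. A class here gathers steps in which the same bonds change; in this step a carbon-carbon bond forms, a carbon-carbon bond breaks, a carbon-carbon single bond becomes a double bond and a carbon-nitrogen double bond becomes a single bond; its fellow members are steps that start from one molecule, from a public data set, recomputed here. In the steps of one class the same bonds change and the same ones share an atom; the members have at most 10 non-hydrogen atoms.

The starting molecule is a chain of three carbons with a nitrogen at its end. C5 is an aldehyde carbon, with a double bond to its oxygen and one hydrogen. C6 carries a hydroxyl group and one hydrogen, and it is joined to C5 on one side and to C7 on the other. C7 has no hydrogen; it is drawn with a formal minus charge and a double bond to N8. N8 carries two hydrogens and a formal plus charge, and the molecule as a whole is neutral. The aldehyde group has to pass from C6 to the neighbouring carbon, C7. At the saddle point, three of the four labelled atoms form a ring, and the other labelled atom lies outside it. In the same step C7-N8 drops to a single bond and C7-C6 rises to a double bond. The product is drawn with no charges: C7 now bears the aldehyde group and an amino group, and C6 bears its hydroxyl group and its hydrogen at the new double bond.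

Barriers from the minimum at the reactant end of the path, in electronic energy, in the gas phase, on geometries optimised at B3LYP-D3(BJ)/def2-SVP. This step's barrier is 18.7 kcal/mol at B3LYP-D3(BJ)/def2-SVP and 22.7 kcal/mol at ωB97M-V/def2-TZVP: it moves by +4.0 kcal/mol. The 137 steps of its class computed alike show +3.5 kcal/mol in the median for that change, eight of ten between +1.8 kcal/mol and +5.4 kcal/mol: this step lies inside that span. The barrier at ωB97M-V/def2-TZVP of a next step computed alike is estimated by its barrier at B3LYP-D3(BJ)/def2-SVP with the class's median added, give or take 1.9 kcal/mol: in the class itself that held for eight of ten or more of the steps. Two distances for this step: 4.0 kcal/mol between its barriers at B3LYP-D3(BJ)/def2-SVP and at ωB97M-V/def2-TZVP as they stand, 0.5 kcal/mol once the median is added (22.2 kcal/mol): the latter is within the allowance. This step belongs to the 137 steps counted.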